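Question: along what path does the step `CCCc1cccc[c:9]1[O:6][C:7](C)=[S:1]>>CCCc1cccc[c:9]1[S:1][C:7](C)=[O:6]` run, where does its transition state lie, and how high is its barrier?

Answer: The structures come before any energy. On the left, the ring carbon C9 carries O6, and the ring position next to C9 carries a propyl group. O6 joins C9 to C7, and C7 holds a methyl group and a double bond to S1, which stands at the end of the chain C9, O6, C7, S1. On the right, C9 carries S1 in the place of O6. S1 joins C9 to C7, and C7 holds the same methyl group and a double bond to O6, which now stands at the end of the chain. The propyl group and the methyl group keep their places on both sides. Both sides hold the same atoms, every atom has a formal charge of zero, and no other molecule enters the drawing.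

C9-S1 forms and C9-O6 breaks. In the same step, as drawn, O6-C7 rises to a double bond and C7-S1 drops to a single bond. C7 stays joined to both O6 and S1 on both sides. The two single bonds that change meet at C9, so this ring carbon is the atom on which the step turns.

As drawn, from left to right, this step is a 1,3 shift of an aryl group from oxygen to sulfur in O-aryl thiono compounds.

The drawings end here, and the computed path takes over. For that path, unless the sentence names something else, read every energy as electronic energy at B3LYP-D3(BJ)/def2-SVP in the gas phase and every barrier as measured from the minimum at the reactant end of the path. The bond orders are of Wiberg's kind, in the IAO basis.

The atoms to watch along it are C9, S1 and O6. In the calculation, 2% into the stretch of the path in which the bonds change, the electronic energy at B3LYP-D3(BJ)/def2-SVP in the gas phase stands at 16.3 kcal/mol above the minimum at the reactant end of the path; C9-S1 is 2.62 Å long (bond order 0.06), C9-O6 is 1.48 Å long (0.89).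

Where on the path does the transition state lie? The transition state lies at 49% of the stretch of the path in which the bonds change.

How high does it stand? The optimised saddle point carries a barrier of 41.5 kcal/mol at B3LYP-D3(BJ)/def2-SVP in the gas phase, in electronic energy, above the minimum at the reactant end of the path. Beside it stands a barrier of 44.4 kcal/mol at ωB97M-V/def2-TZVP//B3LYP-D3(BJ)/def2-SVP in the gas phase, in electronic energy, above the minimum at the reactant end of the path.

How far have the forming and breaking bonds come at the transition state? Early or late is judged here by the bond orders: on average the two forming and breaking bonds have come 54% of their way at the transition state (early under 40%, late over 60%), which makes it central; the place on the way, in per cent of the stretch, is a second measure. The path runs in one stage.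

Then the eye returns to C9, S1 and O6. 96% into the stretch of the path in which the bonds change, the electronic energy at B3LYP-D3(BJ)/def2-SVP in the gas phase stands at 16.3 kcal/mol above the minimum at the reactant end of the path; C9-S1 is 2.02 Å long (bond order 0.93), C9-O6 is 2.30 Å long (0.04).

The path goes on beyond the point at 96% of that stretch: the energy there is still 26.6 kcal/mol above the minimum at the product end of the path. The step has a -10.3 kcal/mol reaction energy at B3LYP-D3(BJ)/def2-SVP in the gas phase, in electronic energy, between the minima at the two ends of the path.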